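`C[C:6](=[CH2:4])[NH2:5].C/[N:3]=[CH:9]/N`

With C9-C4 and N3-H5 to be made and N5-H5 to be broken in `C[C:6](=[CH2:4])[NH2:5].C/[N:3]=[CH:9]/N>>[H]/[N:5]=[C:6](\C)[CH2:4][CH:9](N)[NH:3]C`, how high is the barrier of this step, and what is to be allowed for on a next step of its class? In this step, as in every member of its class, a carbon-carbon bond forms, a hydrogen-nitrogen bond forms, a hydrogen-nitrogen bond breaks, a carbon-nitrogen single bond becomes a double bond, a carbon-carbon double bond becomes a single bond and a carbon-nitrogen double bond becomes a single bond; the members are steps that start from two molecules, all from a public data set and recomputed here. In the steps of one class the same bonds change and the same ones share an atom; the members have at most 10 non-hydrogen atoms.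

One reactant is an enamine: C6 bears a methyl group and the amino nitrogen N5 and is double-bonded to the methylene end C4, and N5 carries two hydrogens, one of them H5. The other reactant is a formamidine: C9 bears one hydrogen and an amino group and is double-bonded to N3, which carries a methyl group. C9-C4 forms between the methylene end of the enamine and the amidine carbon. H5 moves from N5 to N3, where N5-H5 breaks and N3-H5 forms. C6-C4 drops to a single bond, C6-N5 rises to a double bond, and C9-N3 drops to a single bond. At the saddle point the reacting atoms C4, C6, N5, H5, N3 and C9 form a ring of six atoms. The product is an open chain, new in it the link from C4 to C9, the double bond from C6 to N5, which now bears one hydrogen, and the secondary amine nitrogen N3, which now bears the former H5.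

Geometries from B3LYP-D3(BJ)/def2-SVP; on them electronic energies in the gas phase, barriers from the separated molecules. At M06-2X/def2-TZVP this step's barrier is 23.2 kcal/mol, at ωB97M-V/def2-TZVP 24.2 kcal/mol: a move by +1.0 kcal/mol. The 34 steps of its class computed alike show +1.0 kcal/mol in the median for that change, eight of ten between 0.0 kcal/mol and +1.7 kcal/mol: this step lies inside that span. The barrier at ωB97M-V/def2-TZVP of a next step computed alike is estimated by its barrier at M06-2X/def2-TZVP with the class's median added, give or take 1.0 kcal/mol: in the class itself that held for eight of ten or more of the steps. For this step the sum of 23.2 kcal/mol and the median is 24.2 kcal/mol; the barrier at ωB97M-V/def2-TZVP is 24.2 kcal/mol, 0.0 kcal/mol away, within the allowance; without the median the distance is 1.0 kcal/mol. The 34 steps counted include this step.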